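The diene `C/[CH:9]=[CH:3]/[CH:6]=[CH2:5]` has two distinct ends. C9 carries a methyl group, and C5 is a methylene end. The aldehyde `CN(C)C(=O)C[CH:8]=[O:1]` has its carbonyl carbon C8 bonded to a methylene group that leads on to the dimethylamide group, and O1 is the carbonyl oxygen. Each end of the diene can meet either atom of the carbonyl group.

Which atoms join? Two bonds form on every path, and the drawn product is a ring of six atoms with one oxygen in it. The endo meta path, `C/[CH:9]=[CH:3]/[CH:6]=[CH2:5].CN(C)C(=O)C[CH:8]=[O:1]>>CN(C)C(=O)C[C@@H:8]1[CH2:5][CH:6]=[CH:3][C@H:9](C)[O:1]1`, forms C5-C8 and C9-O1, and the exo meta path forms the same two bonds. The endo ortho path, `C/[CH:9]=[CH:3]/[CH:6]=[CH2:5].CN(C)C(=O)C[CH:8]=[O:1]>>CN(C)C(=O)C[C@@H:8]1[C@H:9](C)[CH:3]=[CH:6][CH2:5][O:1]1`, and the exo ortho path form C9-C8 and C5-O1. In every drawn product C3-C6 rises to a double bond, and C9-C3, C5-C6 and C8-O1 drop to single bonds. The names endo and exo separate the two paths of each pair, and their products, such as `C[C@H:9]1[CH:3]=[CH:6][CH2:5][C@@H:8](CC(=O)N(C)C)[O:1]1` and `C[C@H:9]1[CH:3]=[CH:6][CH2:5][C@H:8](CC(=O)N(C)C)[O:1]1`, differ at C8 as drawn.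

What might one expect from the structures alone? The forecaster reasoned that the methyl group on C9 would push electron density toward C5. It reasoned that C5 and C8 would then be the best orbital pair. The forecaster assumed that carbon-carbon bonding would run ahead of carbon-oxygen bonding. It expected that positive character would build on the carbon awaiting the oxygen, and that a methyl-bearing carbon would carry it best. The forecaster argued that both effects would favour the meta paths over the ortho paths. It thought that two substituted carbons meeting at C9-C8 would count against the ortho paths further. The forecaster guessed that the endo approach would have a small edge in each pair. It expected that the barriers would rise from the endo meta path through the exo meta path and the endo ortho path to the exo ortho path.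

The level is ωB97M-V/def2-TZVP//B3LYP-D3(BJ)/def2-SVP in the gas phase, the energies are given in electronic energy and a barrier is counted from the separated molecules, unless something else is named. On the sequence, the blind forecast that the barriers would rise in the order the endo meta path, the exo meta path, the endo ortho path and the exo ortho path does not hold: in rising order of the barrier in electronic energy above the separated molecules at ωB97M-V/def2-TZVP//B3LYP-D3(BJ)/def2-SVP in the gas phase: the exo meta path, 20.2 kcal/mol; the endo meta path, 21.5 kcal/mol; the endo ortho path, 23.5 kcal/mol; the exo ortho path, 24.7 kcal/mol.

Now the two paths that share their new bonds. Between the pair that forms C5-C8 and C9-O1, the exo meta path is favoured over the endo meta path, of the paths computed. In the calculation, the barrier in electronic energy above the separated molecules at ωB97M-V/def2-TZVP//B3LYP-D3(BJ)/def2-SVP in the gas phase of the endo meta path lies 1.3 kcal/mol above that of the exo meta path. Each ortho path can be set beside the exo meta path as well. The barrier in electronic energy above the separated molecules at ωB97M-V/def2-TZVP//B3LYP-D3(BJ)/def2-SVP in the gas phase of the endo ortho path lies 3.3 kcal/mol above that of the exo meta path. Likewise, the barrier in electronic energy above the separated molecules at ωB97M-V/def2-TZVP//B3LYP-D3(BJ)/def2-SVP in the gas phase of the exo ortho path lies 4.5 kcal/mol above that of the exo meta path. Across the series the barriers span a range of 4.5 kcal/mol between the lowest and the highest value of the barrier in electronic energy above the separated molecules at ωB97M-V/def2-TZVP//B3LYP-D3(BJ)/def2-SVP in the gas phase in the series.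

How far have the new bonds come at the transition state? By bond order is meant the Wiberg bond order in the IAO basis, at B3LYP-D3(BJ)/def2-SVP. C5-C8 has covered 50% of the way to its product bond order at the transition state of the exo meta path, and C9-O1 has covered 33% of the way to its product bond order. Put as a pair, at the transition state of the exo meta path, C9-O1 is less advanced than C5-C8. C5-C8 has covered 50% of the way to its product bond order at the transition state of the endo meta path, and C9-O1 has covered 32% of the way to its product bond order. Here too, C5-C8 is further along than C9-O1 at the transition state of the endo meta path. The ortho pair has its own figures. C9-C8 has covered 48% of the way to its product bond order at the transition state of the endo ortho path, and C5-O1 has covered 37% of the way to its product bond order. C9-C8 has covered 47% of the way to its product bond order at the transition state of the exo ortho path, and C5-O1 has covered 39% of the way to its product bond order. As for where the saddle point stands along the path, the transition state is central in all four paths. For the balance of the two forming bonds, in rising order of the synchronicity at the transition state: the endo meta path, 0.79, and the exo meta path, 0.79, about the same; the endo ortho path, 0.86, and the exo ortho path, 0.91, about the same.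

The same saddle points carry a second set of barriers. The set holds a barrier of 14.1 kcal/mol in electronic energy above the separated molecules at B3LYP-D3(BJ)/def2-SVP in the gas phase on the exo meta path. It also holds a barrier of 16.4 kcal/mol in electronic energy above the separated molecules at B3LYP-D3(BJ)/def2-SVP in the gas phase on the endo meta path. Beside these stands a barrier of 16.1 kcal/mol in electronic energy above the separated molecules at B3LYP-D3(BJ)/def2-SVP in the gas phase on the endo ortho path. Also in the set is a barrier of 18.1 kcal/mol in electronic energy above the separated molecules at B3LYP-D3(BJ)/def2-SVP in the gas phase on the exo ortho path.

What of the far side of each path, where the drawn products stand? The calculation comes to a reaction energy of -28.8 kcal/mol in electronic energy between the separate, relaxed molecules of the two sides at ωB97M-V/def2-TZVP//B3LYP-D3(BJ)/def2-SVP in the gas phase on the exo meta path. Beside it stands a reaction energy of -29.8 kcal/mol in electronic energy between the separate, relaxed molecules of the two sides at ωB97M-V/def2-TZVP//B3LYP-D3(BJ)/def2-SVP in the gas phase on the endo meta path. The ortho pair has a reaction energy of -26.8 kcal/mol in electronic energy between the separate, relaxed molecules of the two sides at ωB97M-V/def2-TZVP//B3LYP-D3(BJ)/def2-SVP in the gas phase on the endo ortho path. With it goes a reaction energy of -27.3 kcal/mol in electronic energy between the separate, relaxed molecules of the two sides at ωB97M-V/def2-TZVP//B3LYP-D3(BJ)/def2-SVP in the gas phase on the exo ortho path. Does the reaction energy go along with the barrier here? Among the four paths, in every pair that differs in both, the lower barrier in electronic energy above the separated molecules at ωB97M-V/def2-TZVP//B3LYP-D3(BJ)/def2-SVP in the gas phase goes with the lower reaction energy between the separate, relaxed molecules of the two sides; in two further pairs the barrier differs though the reaction energy does not.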